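In `O=[C:1]=[CH:2]F.C1CC1[CH:3]=[O:5]>>O=[C:1]1[C@H:2](F)[C@@H:3](C2CC2)[O:5]1` two bonds have to be made, C2-C3 and C1-O5, and no bond between the labelled atoms is severed outright: C2-C1 drops to a single bond, and C3-O5 drops to a single bond. The step drawn here, read from left to right, is a [2+2] cycloaddition of a ketene with a carbonyl compound to a beta-lactone.

The ketene here is `O=[C:1]=[CH:2]F`, fluoroketene. Its C1 is the central carbon of the cumulated pair of double bonds: it carries the unlabelled oxygen on one side and is joined to C2 on the other. C2 stands at the end of that chain, and it bears one fluorine and one hydrogen. The carbonyl compound is `C1CC1[CH:3]=[O:5]`, cyclopropanecarbaldehyde. Its C3 is the aldehyde carbon, and it carries one hydrogen, the doubly bonded O5 and a cyclopropyl group, attached through one carbon of that group. The three-membered ring of the cyclopropyl group holds no labelled atom, and none of its carbon-carbon bonds stands among the bonds that change.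

The product `O=[C:1]1[C@H:2](F)[C@@H:3](C2CC2)[O:5]1` holds a four-membered ring. Going round that ring, one meets C1, C2, C3 and O5, and O5 is bonded back to C1, so the new bonds C2-C3 and C1-O5 are two opposite sides of it. C1 keeps its unlabelled oxygen as a carbonyl group outside the ring and is bonded within the ring to C2 and O5, which makes it the carbonyl carbon of a cyclic ester. C2 keeps its fluorine and its hydrogen, and C3 keeps its hydrogen and its cyclopropyl group. Both C2 and C3 are stereocentres in the product as drawn, and the drawing fixes the configuration at each. The fluorine therefore stands on the ring carbon bonded to the carbonyl carbon, and the cyclopropyl group stands on the ring carbon bonded to O5. These two substituents sit on neighbouring ring atoms, joined by the new bond C2-C3.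

Energies are electronic, at B3LYP-D3(BJ)/def2-SVP in the gas phase, counted from the complex of the two partners; how far a bond has come means the share made of its change in Wiberg bond order between the path's two ends. 23.2 kcal/mol up to the saddle point, -34.6 kcal/mol from end to end of the path. The saddle point has C2-C3 at 2.46 Å (bond order 0.27) and C1-O5 at 1.60 Å (bond order 0.60). On the mean the two forming bonds have come 41% of their way at the saddle point; the 342 steps of its class computed alike show a median of 34%, eight of ten between 29% and 41%: this step lies at the upper edge of that span, within a point of its end. Up to a reaction energy of -30.7 kcal/mol, their median, these steps make up the more downhill half, with saddle points at a median of 32%; the other half at 36%: 4 points apart, the more downhill half the less far along, but step by step the tie is weak (a correlation of +0.33 between reaction energy and progress; under +0.50): in this class the two halves do not part clearly; this step is of the more downhill half. Three classes computed alike, in the order of their median reaction energies, each with that median and with the median of how far the bonds have come at its saddle points: 410 steps of the kind a 1,3-dipolar cycloaddition of a nitrile sulfide to an alkene: -33.6 kcal/mol, 27%; this step's own class, 342 steps: -30.7 kcal/mol, 34%; 333 steps of the kind a cheletropic loss of carbon monoxide from a cyclic ketone to a diene: +28.4 kcal/mol, 58%. A next step of this step's class has 7 points to allow for around the class's median: eight of ten or more of its steps keep within that. At the more reliable ωB97M-V/def2-TZVP the median reaction energy for the 1,3-dipolar cycloaddition of a nitrile sulfide to an alkene would be about -44 kcal/mol in place of -33.6 kcal/mol.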